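How close can somebody get to the barrier and the key bond lengths of this step from the structures alone?

Let us begin with what the forecaster had in front of it. It could see the structures and the two bonds marked as changing, but no energy and no length from any calculation. This is the reaction it saw: `c1c(ccc(c1)Cl)C(=O)[C@@H]1S(=O)(=O)[C@H]([C@@H](c2occc2)[N:5]([C@H]1c1occc1)CCC[CH2:7][Br:2])C(=O)OCC>>o1cccc1[C@@H]1[C@H](C(OCC)=O)S([C@H]([C@@H]([N+:5]21CCC[CH2:7]2)c1ccco1)C(c1ccc(Cl)cc1)=O)(=O)=O.[Br-:2]`

Read the drawing slowly. The reactant holds a saturated six-membered ring with sulfur and nitrogen in it. N5 bears a chain of four carbons, and the terminal carbon of that chain, C7, bears the bromine. N5-C7 forms and C7-Br2 breaks. The product holds a new five-membered ring, its nitrogen carries a positive charge, and bromide stands apart as an anion. As drawn, the step is a ring closure in which an amine displaces bromide from its own chain.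

Now follow the forecaster's thinking. The forecaster reasoned that a neutral molecule separating into opposite charges in the gas phase would carry that charge separation at the saddle point with nothing around it to stabilise it. The forecaster judged this the main source of the barrier. It expected the same charge separation to make the transition state late, with the carbon-bromine bond well stretched and the new nitrogen-carbon bond largely formed. It thought the short tether should help by holding the reacting ends close. It expected the nitrogen to be a poor nucleophile, with electron density drawn off by the sulfone, ester and ketone groups. The forecaster reasoned that contacts between the departing bromide and polarised hydrogens would offer some stabilisation. Weighing these effects, it guessed a free energy barrier and a length for each of the two changing bonds.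

Now we can set the calculation beside those guesses. Both energies and geometries are those of a neural network potential, OrbMol v2. Barriers start from the minimum on the reactant side, in gas-phase free energy (Grimme's treatment of low modes, at 298 K and 1 atm).

Take the height of the step. The ring closure faces a barrier that comes to 31.8 kcal/mol. The blind guess of 30.0 kcal/mol for the barrier came out 1.8 kcal/mol too low. Next comes an 8.2 kcal/mol reaction energy between the path's two minima, the products staying together as an ion pair. The barrier is that of a single initial conformer.

Then we look at the bonds themselves. Bond orders are Wiberg values, computed with GFN2-xTB. The saddle point shows a bond order of 0.35 for N5-C7 in the transition structure and a bond order of 0.51 for C7-Br2.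

Lengths give the same two bonds in ångströms. The optimised structures hold C7-Br2 measuring 1.95 Å at the path's reactant end and C7-Br2 measuring 2.58 Å in the transition structure. The forecast of 2.65 Å for C7-Br2 came out 0.07 Å too long. For the other bond, the geometries show N5-C7 at 1.54 Å in the path's last minimum and N5-C7 measuring 1.98 Å in the transition structure. The forecast of 2.00 Å for N5-C7 turned out 0.02 Å too long. The potential was built to copy ωB97M-V in def2-TZVPD. The uphill reaction energy belongs to the gas phase. A polar solvent stabilises the ammonium and bromide ions, and there such a ring closure runs downhill.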